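`FC(F)(F)O[C:10]1=[C:1](F)[C:4](=[O:3])[C:8](=[O:6])[O:5]1>>[O+:6]#[C-:8].FC(F)(F)O[C:10](=[O:5])[C:1](F)=[C:4]=[O:3]`

`Fc1ccc([C:10]2=[C:1](F)[C:4](=[O:3])[C:8](=[O:6])[O:5]2)cc1>>[O+:6]#[C-:8].Fc1ccc([C:10](=[O:5])[C:1](F)=[C:4]=[O:3])cc1`

Taken from left to right as drawn, each of the two reactions is a loss of carbon monoxide from a furan-2,3-dione to an alpha-oxoketene.

The single change between the two reactions lies on C10: the trifluoromethoxy member carries a trifluoromethoxy group there, the 4-fluorophenyl member a 4-fluorophenyl group. The left-hand side of each reaction is one molecule, a five-membered ring of C10, C1, C4, C8 and O5, with a double bond between C10 and C1, a fluorine on C1, and the carbonyl oxygens O3 on C4 and O6 on C8. The right-hand side is two molecules: carbon monoxide, made up of C8 and O6, and an open chain in which C10 is bonded to C1, C1 to C4 and C4 to O3, with O5 a carbonyl oxygen on C10. The bond changes are alike in both members. Two bonds are gone, O5-C8 and C8-C4, the two that hold C8 in the ring. The right-hand side joins no pair of atoms that is unbonded on the left-hand side; what it has in addition is multiple bonding. O5-C10 rises to a double bond, C4-C1 rises to a double bond and C8-O6 rises to a triple bond, while C1-C10 drops to a single bond. On both sides the varied group is bonded directly to C10, the trifluoromethoxy group through its oxygen and the 4-fluorophenyl group through a ring carbon. It therefore sits on an atom whose bonds change.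

Only the level changes; the reaction energies stay electronic and in the gas phase; right-hand side less left-hand side, taken between the separate, relaxed molecules of the two sides: that is either member's reaction energy; reactants and products keep the structures optimised at B3LYP-D3(BJ)/def2-SVP, at whichever level their energy is computed; which member has the lower, that is the more negative, reaction energy is said only for differences above 1.0 kcal/mol. At B3LYP-D3(BJ)/def2-SVP, 13.0 kcal/mol is computed as the reaction energy of the trifluoromethoxy member, 31.2 kcal/mol as that of the 4-fluorophenyl member: the trifluoromethoxy member is lower in reaction energy by 18.2 kcal/mol. The trifluoromethoxy member has a reaction energy of 6.2 kcal/mol at B3LYP-D3(BJ)/def2-TZVP, the 4-fluorophenyl member one of 25.1 kcal/mol: the trifluoromethoxy member is lower in reaction energy by 18.9 kcal/mol. The difference, the 4-fluorophenyl member's reaction energy less the trifluoromethoxy member's, is what a formal exchange would cost or give: the 4-fluorophenyl member's reaction forwards together with the trifluoromethoxy member's backwards. Putting B3LYP-D3(BJ)/def2-TZVP in place of B3LYP-D3(BJ)/def2-SVP shifts the trifluoromethoxy member's reaction energy by -6.8 kcal/mol and the 4-fluorophenyl member's by -6.1 kcal/mol; the difference between the two changes by 0.7 kcal/mol, from +18.2 kcal/mol to +18.9 kcal/mol. From 284 reactions of this class 391 pairs were formed and counted: the median sizes are 6.5 kcal/mol for the shift of a reaction energy and 0.3 kcal/mol for the change of a difference; in eight pairs out of ten the change stays at 0.7 kcal/mol or less; a lower member can be named at B3LYP-D3(BJ)/def2-SVP in 231 pairs: at B3LYP-D3(BJ)/def2-TZVP the same member is lower in 220, the other in none, and the call is too close in 11; the pairs counted for the class include this pair. If a pair is a new one of this class, take the difference at B3LYP-D3(BJ)/def2-TZVP to be its value at B3LYP-D3(BJ)/def2-SVP: within 0.7 kcal/mol of that value eight times out of ten; in 220 of the 231 ranked pairs the lower member stays the same; a difference changes by 0.3 kcal/mol in the median, a reaction energy on its own shifts by 6.5 kcal/mol: at least twice as much; agreement between the two settings is counted; the accuracy of either level is a separate matter. Carried over unchanged, this pair's difference would be off by 0.7 kcal/mol, within the 0.7 kcal/mol allowed; the ranking is the same both times: the trifluoromethoxy member lies lower at B3LYP-D3(BJ)/def2-SVP and at B3LYP-D3(BJ)/def2-TZVP.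

How often such an estimate holds was counted on some computed cases of the class; for further cases it may hold less often.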